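Bonds to make and break in `C[Si](C)(C)O[C:2](=[CH2:3])[CH2:5][Se@:6](C)=[O:7]>>C[Si](C)(C)O[C:2]([CH2:3][O:7][Se:6]C)=[CH2:5]`: C3-O7 forms, C5-Se6 breaks.

The step drawn here, read from left to right, is a [2,3]-sigmatropic rearrangement of an allylic sulfoxide or selenoxide (the Mislow-Evans type).

The reactant is an open chain with no ring in it. Its central carbon, C2, bears no hydrogen. It carries the trimethylsilyloxy group through oxygen, a double bond to the methylene end C3, and a single bond to the methylene carbon C5. C2, C3 and the oxygen on C2 are the silyl enol ether part of the molecule. C5 is joined to Se6, and Se6 carries a methyl group and O7, drawn with a double bond between selenium and oxygen. Se6 is also drawn with a defined configuration, the one stereocentre in the reactant.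

Walk along the chain C3, C2, C5, Se6, O7: its two ends are the atoms of the new bond. At the saddle point these reacting atoms form a ring of five atoms. Three further bonds change order as drawn: C2-C5 rises to a double bond, while C3-C2 and Se6-O7 each drop to a single bond.

In the product, `[CH2:5]=[C:2]([CH2:3][O:7][Se:6]C)O[Si](C)(C)C`, a selenenate ester, C3 bears O7, O7 bears Se6, and C5 is the new methylene end. Selenium now has two single bonds, to O7 and to its methyl group, and no stereocentre is drawn there. The trimethylsilyloxy group is on C2 on both sides of the arrow, and the silicon with its three methyl groups takes no part in the bond changes.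

Counted from the reactant at its lowest located minimum: electronic energies, gas phase, geometries from B3LYP-D3(BJ)/def2-SVP throughout.

+1.6 kcal/mol: by so much this step's barrier moves from B3LYP-D3(BJ)/def2-SVP, 14.6 kcal/mol, to B3LYP-D3(BJ)/def2-TZVP, 16.2 kcal/mol.

The class's own record, 99 steps computed alike: a median move of +5.9 kcal/mol, eight of ten from +2.4 kcal/mol to +7.2 kcal/mol: this step lies under the lower end of that span.

The barrier at B3LYP-D3(BJ)/def2-SVP with the class's median added came within 3.5 kcal/mol of the barrier at B3LYP-D3(BJ)/def2-TZVP in eight of ten or more of these steps: allow for as much on a next step of the class.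

On this step itself 14.6 kcal/mol with the median added gives 20.5 kcal/mol, 4.3 kcal/mol from the 16.2 kcal/mol at B3LYP-D3(BJ)/def2-TZVP: outside that allowance; taken as it is, the barrier at B3LYP-D3(BJ)/def2-SVP misses that at B3LYP-D3(BJ)/def2-TZVP by 1.6 kcal/mol; this step is itself among the 99 steps counted.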